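Notes for later, starting from the groups on the reacting atoms in the drawing: `C[C:3]#[N+:6][CH-:1]/[C:2](C)=[N:5]/c1ccncc1>>C[c:3]1[n:6][cH:1][c:2](C)[n:5]1-c1ccncc1`. As drawn, from left to right, this step is a ring closure of a C-imidoyl nitrile ylide to an imidazole.

The reactant is an open chain with formal charges on two neighbouring atoms, plus on N6 and minus on C1. At one end of the chain, C3 carries a methyl group and is triply bonded to N6. C1 is a carbon with a single hydrogen. C2 carries the second methyl group and is doubly bonded to N5. At the other end, N5 carries the pyridyl group, attached through the ring carbon opposite the pyridine nitrogen.

The product is a neutral molecule with a five-membered imidazole ring and a pyridine ring on one of its nitrogens. On the product side there is one new bond: C3-N5 forms, joining the methyl-bearing carbon at one end of the chain to the nitrogen at the other, and this closes the ring. As drawn, no bond breaks. Take a Kekulé drawing of the product: C3-N6 drops from a triple to a double bond, C2-N5 drops to a single bond, and C1-C2 rises to a double bond. The formal charges on N6 and C1 are gone on the product side. C3 now has both nitrogens as ring neighbours.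

Everything here is at B3LYP-D3(BJ)/def2-SVP in the gas phase, the geometries and harmonic frequencies too; the class is one in which one molecule becomes another; the two reaction energies told here are taken between the reactant and the product, each at its lowest located minimum, as the product side's energy less the reactant side's. The electronic reaction energy of this step, -54.3 kcal/mol, becomes -51.6 kcal/mol with zero-point energy: the correction amounts to +2.7 kcal/mol. With the count of molecules unchanged no vibration is won from free motion or lost to it; each vibration holds zero-point energy even at absolute zero, and the correction comes from how stiff the vibrations are on either side. Whatever the class, over 14,077 computed steps in which one molecule becomes another, the largest with 26 non-hydrogen atoms, the middle one of the corrections is 0.0 kcal/mol; four in five stay between -0.9 kcal/mol and +1.8 kcal/mol; without a class to go by, the estimate is the electronic reaction energy itself, give or take 1.8 kcal/mol. Set apart as this class, 43 counted steps show a median correction of +3.0 kcal/mol, with +2.7 kcal/mol to +3.3 kcal/mol for four in five; this step lies at the lower end of that range. The class's rule gives a further step's reaction energy with zero-point energy as its electronic reaction energy plus 3.0 kcal/mol, give or take 0.3 kcal/mol, as far as that range reaches from the median; a margin here is on the correction alone, not on the reaction energy's own accuracy. Worked on this step, the rule by the count of molecules keeps -54.3 kcal/mol; computed: -51.6 kcal/mol; 2.7 kcal/mol apart, outside the count's margin of 1.8 kcal/mol. With the class known, -54.3 kcal/mol plus 3.0 kcal/mol comes to -51.3 kcal/mol, which leaves 0.3 kcal/mol to the computed -51.6 kcal/mol, inside the class's margin of 0.3 kcal/mol; here the class's rule comes nearer. For steps of this kind the more reliable ωB97M-V/def2-TZVP puts the electronic reaction energy about 7 kcal/mol lower than B3LYP-D3(BJ)/def2-SVP does, which would make it about -61 kcal/mol for this step.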